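`CC(C)[N+:9]([B-:4](F)(F)[CH2:7][CH:6]=[CH2:8])=[CH2:2]`

The ring of atoms in which the bonds change has six members: B4, C7, C6, C8, C2 and N9. The step as drawn is `CC(C)[N+:9]([B-:4](F)(F)[CH2:7][CH:6]=[CH2:8])=[CH2:2]>>CC(C)[N:9]([B:4](F)F)[CH2:2][CH2:8][CH:6]=[CH2:7]`. As drawn, from left to right, this step is a transfer of the allyl group from boron to the imine carbon within the adduct of an allylborane with an imine, over a ring of six, giving an aminoborane.

On the left stands one molecule, `[CH2:8]=[CH:6][CH2:7][B-:4](F)(F)[N+:9](=[CH2:2])C(C)C`, and it carries two formal charges, plus on N9 and minus on B4. N9 is joined to C2 by a double bond, and C2 is a methylene end. The allyl group is held on B4 through C7, and its double bond is C8-C6, with C8 as another methylene end. Beyond these, B4 bears two fluorine atoms and N9 bears an isopropyl group. On the right stands again one molecule, `[CH2:7]=[CH:6][CH2:8][CH2:2][N:9]([B:4](F)F)C(C)C`, and it carries no formal charges. The new bond on the product side is C8-C2, and it joins the two methylene ends of the left side. The bond that is gone is C7-B4, and B4 has three bonds on the right where it has four on the left. C8-C6 drops to a single bond, and N9-C2 drops to a single bond. C6-C7 rises to a double bond. On N9 the product has a chain of four carbons, C2, C8, C6 and C7, with C7 as the methylene end of that double bond.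

Throughout this class one molecule becomes another; the two reaction energies told here are taken between the reactant and the product, each at its lowest located minimum, as the product side's energy less the reactant side's; energies, geometries and harmonic frequencies alike come from B3LYP-D3(BJ)/def2-SVP, gas phase. For this step the calculation gives a reaction energy of -25.1 kcal/mol in electronic energy and of -23.2 kcal/mol with zero-point energy: its correction is +1.9 kcal/mol. Every vibration keeps some energy even at absolute zero, its zero-point energy, and the correction is the change of that energy; no molecule is gained or lost here, so the correction reflects stiffer or softer vibrations, not more or fewer of them. Across all classes, over 17,607 computed steps in which one molecule becomes another (none larger than 26 non-hydrogen atoms), the median of the corrections is 0.0 kcal/mol and four in five fall between -0.9 kcal/mol and +1.9 kcal/mol; where no class is known, the rule by the count of molecules adds nothing to the electronic reaction energy; keep a margin of 1.9 kcal/mol. Within the class, over 192 counted steps, the correction has its median at +1.8 kcal/mol; +1.5 kcal/mol to +2.1 kcal/mol holds four of five; the step told here stands inside that range. For a further step of the class: add 1.8 kcal/mol to its electronic reaction energy to obtain the one with zero-point energy; margin 0.3 kcal/mol (how far that range reaches from its median: at least four in five of the counted steps stay within that margin); such a margin covers the correction alone and says nothing of how accurate either reaction energy is. This step by the count of molecules: -25.1 kcal/mol unchanged, against -23.2 kcal/mol from the calculation, a gap of 1.9 kcal/mol, inside the count's margin of 1.9 kcal/mol. Worked with the class's median, -25.1 kcal/mol plus 1.8 kcal/mol comes to -23.3 kcal/mol, which lies 0.1 kcal/mol from the computed -23.2 kcal/mol, inside the class's margin of 0.3 kcal/mol; of the two the class's rule lands nearer.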